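Let us look at what sits where in `Br[C:2]([CH:3]=[CH2:7])=[CH2:8].Clc1cccc(C[CH:4]=[O:6])c1>>Clc1cccc(C[C@@H:4]2[CH2:8][C:2](Br)=[CH:3][CH2:7][O:6]2)c1`. Bromine sits on C2, an inner carbon of the diene, and C2 is double-bonded to the methylene end C8. Its neighbour C3 is double-bonded to the other methylene end, C7. In the second molecule, C4 is the aldehyde carbon, double-bonded to O6, and it carries a methylene arm that leads to a chlorophenyl ring. We draw C8-C4 and C7-O6 as the two new bonds. C4-O6, C8-C2 and C3-C7 each drop to a single bond, and C2-C3 rises to a double bond. The product is a six-membered ring containing one oxygen.

As drawn, from left to right, this step is a hetero-Diels-Alder reaction of a diene with a heterodienophile.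

From these structures the forecaster reasoned that neither partner was strongly activated. The forecaster judged that the aldehyde carried only an alkyl arm and that the bromine would pull electron density from the diene. The forecaster concluded that the barrier would sit at the upper end for additions of plain aldehydes to plain dienes. For the energy of the whole step, the forecaster reasoned that two pi bonds were traded for two sigma bonds. The forecaster expected a downhill step, and it reasoned that the strong carbonyl pi bond would make it less so than an all-carbon cycloaddition.

Now we need a convention for the energies. The setting, unless another is named: electronic energy, ωB97M-V/def2-TZVP//B3LYP-D3(BJ)/def2-SVP, the gas phase, with a barrier measured from the separated molecules.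

For our saddle point, the calculation gives a barrier that comes to 23.4 kcal/mol in electronic energy above the separated molecules at ωB97M-V/def2-TZVP//B3LYP-D3(BJ)/def2-SVP in the gas phase. The blind forecast of 29.0 kcal/mol for the barrier in electronic energy above the separated molecules at ωB97M-V/def2-TZVP//B3LYP-D3(BJ)/def2-SVP in the gas phase came out 5.6 kcal/mol too high.

Let us now walk through the kinds of energy. With the vibrations at their zero point, we write down a barrier that comes to 25.4 kcal/mol in electronic energy with zero-point energy above the separated molecules at ωB97M-V/def2-TZVP//B3LYP-D3(BJ)/def2-SVP in the gas phase. The next quantity is the heat taken up at constant pressure in going from the starting molecules to the saddle point. On that footing we have a barrier that comes to 24.5 kcal/mol in enthalpy above the separated molecules at ωB97M-V/def2-TZVP//B3LYP-D3(BJ)/def2-SVP in the gas phase. Free energy brings a barrier that comes to 39.5 kcal/mol in free energy (harmonic, 1 atm) above the separated molecules at ωB97M-V/def2-TZVP//B3LYP-D3(BJ)/def2-SVP in the gas phase. Treating the low modes separately, we arrive at a barrier that comes to 40.3 kcal/mol in free energy (low modes after Grimme, 1 atm) above the separated molecules at ωB97M-V/def2-TZVP//B3LYP-D3(BJ)/def2-SVP in the gas phase. The other standard state brings a barrier that comes to 37.6 kcal/mol in free energy (harmonic, 1 M) above the separated molecules at ωB97M-V/def2-TZVP//B3LYP-D3(BJ)/def2-SVP in the gas phase, and with the low modes treated separately we have a barrier that comes to 38.4 kcal/mol in free energy (low modes after Grimme, 1 M) above the separated molecules at ωB97M-V/def2-TZVP//B3LYP-D3(BJ)/def2-SVP in the gas phase.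

Where do we count from? The path itself begins at a minimum, the complex of the two molecules. Moving the zero there, we find a barrier that comes to 26.5 kcal/mol in electronic energy above the complex of the two partners at ωB97M-V/def2-TZVP//B3LYP-D3(BJ)/def2-SVP in the gas phase. Its free-energy counterpart is a barrier that comes to 31.9 kcal/mol in free energy (harmonic, 1 atm) above the complex of the two partners at ωB97M-V/def2-TZVP//B3LYP-D3(BJ)/def2-SVP in the gas phase. Counted from the complex of the two partners the barrier in electronic energy at B3LYP-D3(BJ)/def2-SVP in the gas phase is 4.9 kcal/mol higher than counted from the separated molecules. Keep basis-set superposition in mind: with a double-zeta basis, partners that sit close use each other's basis functions, so the complex and the saddle point both come out a few kcal/mol too low relative to the separated molecules.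

Now for where the step leads. The step shows a reaction energy of -30.1 kcal/mol in electronic energy between the separate, relaxed molecules of the two sides at ωB97M-V/def2-TZVP//B3LYP-D3(BJ)/def2-SVP in the gas phase. The blind forecast of -17.0 kcal/mol for the reaction energy in electronic energy between the separate, relaxed molecules of the two sides at ωB97M-V/def2-TZVP//B3LYP-D3(BJ)/def2-SVP in the gas phase came out 13.1 kcal/mol too high. The path shows a reaction energy of -25.7 kcal/mol in electronic energy between the minima at the two ends of the path at ωB97M-V/def2-TZVP//B3LYP-D3(BJ)/def2-SVP in the gas phase. It also shows a reaction energy of -24.1 kcal/mol in electronic energy between the minima at the two ends of the path at B3LYP-D3(BJ)/def2-SVP in the gas phase.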